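`[CH2:6]=[S+:9][O-:1].C=CC(=O)[CH:8]=[CH2:4]`

Which bonds are new in the product when this sulfine adds to a ketone that carries two vinyl groups?

Start with the groups at the reacting atoms as drawn: on the alkene, C8 holds one hydrogen and the carbonyl group, and C4 is a methylene end; on the sulfine, C6 is a methylene end doubly bonded to S9, which bears a formal positive charge, while O1 bears a formal negative one: `[CH2:6]=[S+:9][O-:1].C=CC(=O)[CH:8]=[CH2:4]>>C=CC(=O)[C@@H:8]1[CH2:6][S:9][O:1][CH2:4]1`.

As drawn, from left to right, this step is a 1,3-dipolar cycloaddition of a sulfine (a thiocarbonyl oxide) to an alkene.

The left side holds two molecules: the sulfine, a chain of the three heavy atoms C6, S9 and O1, and the ketone, whose carbonyl carbon links the reacting vinyl group to a second one. The right side holds one molecule, whose carbonyl carbon carries a vinyl group and a ring of five atoms. The new bonds are C6-C8 and O1-C4. No drawn bond is gone outright. C6-S9 drops to a single bond, and C8-C4 drops to a single bond. The ring runs C8, C6, S9, O1, C4, with C8 as a stereocentre, and its sulfur and oxygen carry no formal charge.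

By reaction energy is meant the difference between the separate, relaxed molecules of the two sides; the geometries come from B3LYP-D3(BJ)/def2-SVP and stay the same at both levels; the comparison is of electronic energies in the gas phase.

For this step the calculation gives a reaction energy of -43.7 kcal/mol at B3LYP-D3(BJ)/def2-SVP and of -26.9 kcal/mol at B3LYP-D3(BJ)/def2-TZVP; that is a shift of +16.8 kcal/mol.

For this class (512 counted steps), the median shift is +18.3 kcal/mol, with eight of ten between +17.3 kcal/mol and +19.8 kcal/mol; this step, one of those counted, lies under that span.

On a further step of the class, the class's rule gives that step's reaction energy at B3LYP-D3(BJ)/def2-TZVP as the one at B3LYP-D3(BJ)/def2-SVP plus 18.3 kcal/mol, with a margin of 1.5 kcal/mol (how far that span reaches from its median); what the margin covers is the shift's spread among the counted steps, not the error of either level.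

Applied to this step, the rule turns -43.7 kcal/mol into -25.4 kcal/mol (plus 18.3 kcal/mol), where B3LYP-D3(BJ)/def2-TZVP gives -26.9 kcal/mol; the two values lie 1.5 kcal/mol apart, inside the margin; since the margin is the span's longer side, a step beyond the end nearer the median can still lie inside it.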